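`CO[c:8]1o[cH:2][cH:4][cH:3]1.COC(=O)[CH:1]=[O:5]`

Student: When somebody quotes "the barrier" for this cycloaddition, which number do they mean?

Tutor: Look at the ring of six reacting atoms: C1, C2, C4, C3, C8 and O5. The furan `CO[c:8]1o[cH:2][cH:4][cH:3]1` brings C2, C4, C3 and C8, with a methoxy group on C8. The aldehyde `COC(=O)[CH:1]=[O:5]` brings C1 and O5, and C1 carries the ester group. Two bonds form: C2-C1 is a new bond, and C8-O5 is a new bond as well. Inside the furan, C4-C3 rises to a double bond, while C2-C4 drops to a single bond and C3-C8 drops to a single bond. In the aldehyde, C1-O5 drops to a single bond. What comes out is the bicyclic `COC(=O)[C@@H]1O[C@@]2(OC)C=C[C@@H]1O2`, and the saddle point has the exo shape, with the ester carbonyl group s-trans to the reacting C1-O5 double bond.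

That is one saddle point. How high does it lie, and above what? An energy needs a convention, and for what I say next the level is ωB97M-V/def2-TZVP//B3LYP-D3(BJ)/def2-SVP in the gas phase and the energies are given in electronic energy, unless something else is named; a barrier is counted from the separated molecules.

With that convention the climb comes out as a 7.0 kcal/mol barrier in electronic energy above the separated molecules at ωB97M-V/def2-TZVP//B3LYP-D3(BJ)/def2-SVP in the gas phase.

Now the starting point of the count. From where else can one count when two molecules meet? For the other starting point the calculation finds a 12.7 kcal/mol barrier in electronic energy above the complex of the two partners at ωB97M-V/def2-TZVP//B3LYP-D3(BJ)/def2-SVP in the gas phase. How far apart do the two zeros lie at the level of the geometry itself? There, counted from the complex of the two partners the barrier in electronic energy at B3LYP-D3(BJ)/def2-SVP in the gas phase is 9.8 kcal/mol higher than counted from the separated molecules. One caution: in a basis of this size each partner borrows the other's basis functions once the two are close, which lowers the complex and the transition state by a few kcal/mol against the separated molecules (basis-set superposition).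

Next, the level of theory. What does each level make of the same step? Keeping the zero fixed, on the geometries optimised at B3LYP-D3(BJ)/def2-SVP, the saddle point's and those of the minima on both sides, the barrier in electronic energy above the separated molecules in the gas phase comes to 4.9 kcal/mol at B3LYP-D3(BJ)/def2-SVP, 4.6 kcal/mol at M06-2X/6-31G(d), 4.3 kcal/mol at PBE0-D3(BJ)/def2-TZVP, 10.5 kcal/mol at ωB97X-D/def2-TZVP and 7.0 kcal/mol at ωB97M-V/def2-TZVP.

Each of these can be set against the geometry's own level. For one functional, in electronic energy in the gas phase, the change from B3LYP-D3(BJ)/def2-SVP to M06-2X/6-31G(d)//B3LYP-D3(BJ)/def2-SVP moves the barrier, counted from the separated molecules, by 0.3 kcal/mol, which counts as about the same. For another, in electronic energy in the gas phase, the change from B3LYP-D3(BJ)/def2-SVP to PBE0-D3(BJ)/def2-TZVP//B3LYP-D3(BJ)/def2-SVP moves the barrier, counted from the separated molecules, by 0.6 kcal/mol, which counts as about the same. For a third, in electronic energy in the gas phase, the change from B3LYP-D3(BJ)/def2-SVP to ωB97X-D/def2-TZVP//B3LYP-D3(BJ)/def2-SVP raises the barrier, counted from the separated molecules, by 5.6 kcal/mol.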